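Let us begin with what the forecaster could see: two structures, the bonds that change, the level and the medium. It could see no energy, no distance and no charge from the calculation. We write the step on the board as drawn: `CC(C)/[CH:5]=[S+:3]/[O-:2].CC(=O)[C:1]#[CH:9]>>CC(=O)[C:1]1=[CH:9][O:2][S:3][C@H:5]1C(C)C`.

As drawn, from left to right, this step is a 1,3-dipolar cycloaddition of a sulfine (a thiocarbonyl oxide) to an alkyne.

Partner A is `CC(C)/[CH:5]=[S+:3]/[O-:2]`, which bears O2, S3 and C5, and partner B is `[CH:9]#[C:1]C(C)=O`, which bears C1 and C9. On partner A, S3 stands between O2 and C5, with a formal positive charge on sulfur and a formal negative charge on oxygen. C5 carries the isopropyl group. On partner B, C1 carries the acetyl group and C9 carries a hydrogen. Two bonds form, C5-C1 and O2-C9, and a ring of five atoms closes in the product.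

From these drawings the forecaster built its picture. The forecaster reasoned that the acetyl group should polarize the alkyne and make C9 the electrophilic end. It reasoned that the negatively charged O2 should be the best match for C9. The forecaster expected O2-C9 to be well formed at the transition state. The forecaster thought that C5-C1 should stay much longer, since it joins two substituted centres with a weaker orbital match. On the energy, the forecaster reasoned that the alkyne should be a less willing partner than an alkene. It also expected the sulfine to pay for pyramidalizing. The forecaster judged that the acetyl group and the prior complex should pull the other way. The forecaster expected a central transition state, with one bond far from formed and the other partly formed.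

Now to the calculation, and we take the finished ring as our yardstick: it has O2-C9 at 1.33 Å at the product end of the path and C5-C1 at 1.52 Å. Back at the saddle point, the optimised structure has O2-C9 at 1.94 Å at the transition state. The forecast of 2.05 Å for O2-C9 is 0.11 Å longer than the calculated value and counts as a hit. For the carbon-carbon contact, the computed geometry has C5-C1 at 2.43 Å. The forecast of 2.45 Å for C5-C1 is 0.02 Å longer than the calculated value and counts as a hit.

Next we look at the electrons: bond orders are Wiberg bond orders in the IAO basis and charges are IAO charges, at B3LYP-D3(BJ)/def2-SVP. The bond order of O2-C9 at the transition state, 0.41, is larger than that of C5-C1, 0.24. In the framework of the two partners we read a C1-C9 bond order of 2.40 at the transition state, a C5-S3 bond order of 1.42 and an S3-O2 bond order of 1.11. O2-C9 stands at 34% of its change in bond order, and C5-C1 stands at 24% of its change in bond order. The two forming bonds have made 29% of their change in bond order on average, with a synchronicity of 0.83 at the transition state.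

Where on the path does the saddle point sit?

The blind forecast that the transition state would be central does not hold: the saddle point is early.

Let us follow the charge as well: partner A has given up 0.09 e of charge at the transition state, and partner B has taken up 0.09 e of charge at the transition state. On partner A the calculation has O2 with a charge of -0.81 e at the reactant end of the path and O2 with a charge of -0.66 e at the transition state. On partner B we read C9 with a charge of -0.15 e at the reactant end of the path and C9 with a charge of -0.08 e at the transition state.

That leaves the energy. Barriers are counted from the complex of the two partners; unless something else is named they are given in free energy (harmonic, 1 atm), in the gas phase, at ωB97M-V/def2-TZVP//B3LYP-D3(BJ)/def2-SVP. Across the whole step, the calculation has a -44.6 kcal/mol reaction energy in free energy (harmonic, 1 atm) between the minima at the two ends of the path at ωB97M-V/def2-TZVP//B3LYP-D3(BJ)/def2-SVP in the gas phase. The climb to the saddle point comes out as a barrier in free energy (harmonic, 1 atm) above the complex of the two partners at ωB97M-V/def2-TZVP//B3LYP-D3(BJ)/def2-SVP in the gas phase that comes to 25.0 kcal/mol. The blind forecast of 22.0 kcal/mol for the barrier in free energy (harmonic, 1 atm) above the complex of the two partners at ωB97M-V/def2-TZVP//B3LYP-D3(BJ)/def2-SVP in the gas phase lies 3.0 kcal/mol under the calculated value.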